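Which bonds change when the silyl group in this furan compound passes from one oxygen to the other, and how high is the barrier?

Start with the groups on and next to the reacting atoms in `CC[C:1](=[O:6])/[C:8](c1ccco1)=[C:5](/C)[O:4][SiH3:9]>>CC/[C:1]([O:6][SiH3:9])=[C:8](\c1ccco1)[C:5](C)=[O:4]`: an ethyl group stands on C1, a furan ring on C8 and a methyl group on C5. The step drawn here, read from left to right, is a 1,5-shift of a silyl group between the two oxygens of a silyl enol ether of a 1,3-dicarbonyl compound.

In the reactant, C1 is a ketone carbon, doubly bonded to O6, and its other two bonds go to the ethyl group and to C8. C8 carries no hydrogen: its partners are C1, the furan ring and, through a double bond, C5. The furan ring is five-membered and is joined to C8 through the ring carbon next to the ring oxygen. C5 completes the enol ether: it bears the methyl group and O4, and O4 holds Si9. Si9 has three hydrogens and no other substituent. The two oxygens are linked through the chain O6, C1, C8, C5, O4, and the silyl group stands on the O4 end of that chain.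

The product is an isomer of the reactant, with a ketone carbon at C5 and the silyl enol ether at C1. O6-Si9 forms and O4-Si9 breaks. Along the chain, C1-C8 rises to a double bond, C5-O4 rises to a double bond, O6-C1 drops to a single bond and C8-C5 drops to a single bond. The ethyl group, the methyl group and the furan ring keep their bonds, and the three hydrogens stay on Si9.

Counted from the reactant at its lowest located minimum: electronic energies, gas phase, geometries from B3LYP-D3(BJ)/def2-SVP throughout. 4.6 kcal/mol at M06-2X/def2-TZVP, 3.6 kcal/mol at ωB97M-V/def2-TZVP: this step's barrier moves by -1.0 kcal/mol between the two. Its class, 96 steps computed alike, has a median of -1.3 kcal/mol for that change, with eight of ten from -1.8 kcal/mol to -0.6 kcal/mol: this step lies inside that span. What to allow for on a next step of this class computed alike: 0.7 kcal/mol around the barrier at M06-2X/def2-TZVP with the class's median added, as in eight of ten or more of these steps. On this step itself 4.6 kcal/mol with the median added gives 3.3 kcal/mol, 0.3 kcal/mol from the 3.6 kcal/mol at ωB97M-V/def2-TZVP: within that allowance; taken as it is, the barrier at M06-2X/def2-TZVP misses that at ωB97M-V/def2-TZVP by 1.0 kcal/mol; this step is itself among the 96 steps counted.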